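Student: Which number do I quote as the barrier of this step?

Tutor: Let us begin with the bonds. In `Clc1ccc([N:7]=[N+:5]=[N-:4])cc1.CCN(C)[C:2]#[N:6]>>CCN(C)[c:2]1[n:7](-c2ccc(Cl)cc2)[n:5][n:4][n:6]1`, two bonds have to form, N7-C2 and N4-N6, and none has to break. N7 carries the chlorophenyl ring, and C2 carries the ethylmethylamino group. The atoms C2, N7, N5, N4 and N6 make up a ring of five atoms in the product. As drawn, from left to right, this step is a 1,3-dipolar cycloaddition of an organic azide to a cyano group.

Three questions are open. How high does the saddle point stand? What happens to that height when the kind of energy changes? And from which starting point is it counted?

We need one convention to start from. Energies are given in electronic energy at ωB97M-V/def2-TZVP//B3LYP-D3(BJ)/def2-SVP in the gas phase and a barrier is counted from the separated molecules, unless something else is named. For this step the calculation finds a barrier that comes to 25.7 kcal/mol above the separated molecules, in electronic energy at ωB97M-V/def2-TZVP//B3LYP-D3(BJ)/def2-SVP in the gas phase.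

Now we walk through the kinds of energy, one at a time, and the saddle point stays the same structure throughout. Zero-point energy comes first, and the step has a barrier that comes to 26.5 kcal/mol above the separated molecules, in electronic energy with zero-point energy at ωB97M-V/def2-TZVP//B3LYP-D3(BJ)/def2-SVP in the gas phase. Enthalpy is next, with a barrier that comes to 26.0 kcal/mol above the separated molecules, in enthalpy at ωB97M-V/def2-TZVP//B3LYP-D3(BJ)/def2-SVP in the gas phase. Free energy opens with a barrier that comes to 39.6 kcal/mol above the separated molecules, in free energy (harmonic, 1 atm) at ωB97M-V/def2-TZVP//B3LYP-D3(BJ)/def2-SVP in the gas phase. The treatment of the low modes is the next thing to vary, and it brings a barrier that comes to 40.6 kcal/mol above the separated molecules, in free energy (low modes after Grimme, 1 atm) at ωB97M-V/def2-TZVP//B3LYP-D3(BJ)/def2-SVP in the gas phase.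

One choice remains. The standard state is the agreed pressure or concentration of each species at which a free energy is quoted. Changing it gives a barrier that comes to 37.7 kcal/mol above the separated molecules, in free energy (harmonic, 1 M) at ωB97M-V/def2-TZVP//B3LYP-D3(BJ)/def2-SVP in the gas phase. With the low modes treated as before, the step has a barrier that comes to 38.7 kcal/mol above the separated molecules, in free energy (low modes after Grimme, 1 M) at ωB97M-V/def2-TZVP//B3LYP-D3(BJ)/def2-SVP in the gas phase.

Up to here, every count has begun at the separated molecules. The two molecules can also meet in a complex, and that minimum at the reactant end of the path is a starting point of its own. Counted from it, the step has a barrier that comes to 33.1 kcal/mol above the complex of the two partners, in electronic energy at ωB97M-V/def2-TZVP//B3LYP-D3(BJ)/def2-SVP in the gas phase. Beside that stands a barrier that comes to 37.0 kcal/mol above the complex of the two partners, in free energy (harmonic, 1 M) at ωB97M-V/def2-TZVP//B3LYP-D3(BJ)/def2-SVP in the gas phase.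

How far apart do the two zeros lie with the smaller basis? Counted from the complex of the two partners the barrier in electronic energy at B3LYP-D3(BJ)/def2-SVP in the gas phase is 9.4 kcal/mol higher than counted from the separated molecules. One caution: in a basis of this size each partner borrows the other's basis functions once the two are close, which lowers the complex and the transition state by a few kcal/mol against the separated molecules (basis-set superposition).

Where does the step lead? The path has a reaction energy of -21.3 kcal/mol between the minima at the two ends of the path, in electronic energy at B3LYP-D3(BJ)/def2-SVP in the gas phase. It also has a reaction energy of -25.6 kcal/mol between the minima at the two ends of the path, in electronic energy at ωB97M-V/def2-TZVP//B3LYP-D3(BJ)/def2-SVP in the gas phase.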